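How high is the barrier, and what does the transition state look like, when `[NH:4]=[N+:8]([NH-:3])c1ccccc1` adds across the double bond of `[CH2:7]=[CH2:5]` to give `c1ccc(N2NCCN2)cc1`?

The forecaster could see the structures, the bonds that change, the level, the medium and the question, and it could see no number of the calculation. Partner A is `[NH:4]=[N+:8]([NH-:3])c1ccccc1`, which bears N3, N4 and N8, and partner B is `[CH2:7]=[CH2:5]`, which bears C5 and C7. In partner A the three nitrogens form a chain, N4, N8, N3, with the phenyl group on N8 and one hydrogen on each of N3 and N4. N8 is drawn with a formal positive charge and N3 with a formal negative one. In the product C7 is joined to N4 and C5 to N3, which closes a five-membered ring of N8, N4, C7, C5 and N3. N4-C7 and N3-C5 form, while C7-C5 and N4-N8 drop to a single bond.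

The forecaster reasoned that partner B had no substituents and should cost little to distort. It reasoned that partner A was already bent at N8 and should need less distortion than a linear dipole would. The forecaster expected both end nitrogens to be strongly nucleophilic. The forecaster judged that the phenyl group should have a small influence, since it did not sit on a reacting atom. From all this the forecaster inferred a figure for the barrier. The forecaster expected N3-C5 and N4-C7 to be fairly long and nearly equal, because the alkene was unpolarized. It mistakenly reasoned that the formal negative charge made N3 the more nucleophilic end, though N3 and N4 are in fact equivalent by resonance, and so it expected N3-C5 to be slightly shorter than N4-C7. The forecaster reasoned that two pi bonds would become two sigma bonds in a strongly exothermic step, so the transition state should come early, with the new bonds still well beyond their final lengths.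

Now the calculation. Energies are given in electronic energy at ωB97M-V/def2-TZVP//B3LYP-D3(BJ)/def2-SVP in the gas phase, unless something else is named, and a barrier is counted from the separated molecules. The end points of the step come first, and between them lies a reaction energy in electronic energy between the separate, relaxed molecules of the two sides at ωB97M-V/def2-TZVP//B3LYP-D3(BJ)/def2-SVP in the gas phase that comes to -40.9 kcal/mol. The saddle point has a single imaginary frequency of 433i cm-1, and the reacting atoms there form a ring of five atoms. The path has a single stage.

Next, the frontier orbitals. Partner A has the HOMO of partner A at -6.2 eV at B3LYP-D3(BJ)/def2-SVP and the LUMO of partner A at -1.6 eV at B3LYP-D3(BJ)/def2-SVP. Partner B has the HOMO of partner B at -7.5 eV at B3LYP-D3(BJ)/def2-SVP and the LUMO of partner B at 0.1 eV at B3LYP-D3(BJ)/def2-SVP. Of the two pairings, the gap from the HOMO of partner B to the LUMO of partner A at B3LYP-D3(BJ)/def2-SVP, 6.0 eV, is smaller than the gap from the HOMO of partner A to the LUMO of partner B at B3LYP-D3(BJ)/def2-SVP, 6.3 eV.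

The cost of reaching the saddle point is shared out between the partners. For the first of them the calculation assigns 14.5 kcal/mol of electronic energy to distort partner A into its transition-state shape at B3LYP-D3(BJ)/def2-SVP in the gas phase. The second asks for 7.6 kcal/mol of electronic energy to distort partner B into its transition-state shape at B3LYP-D3(BJ)/def2-SVP in the gas phase. Set against these is an electronic interaction energy of -12.5 kcal/mol between the two distorted partners at the transition state at B3LYP-D3(BJ)/def2-SVP in the gas phase. The 14.5 kcal/mol of electronic energy to distort partner A, the 7.6 kcal/mol of electronic energy to distort partner B and the electronic interaction energy of -12.5 kcal/mol between them add up to the barrier of 9.6 kcal/mol in electronic energy above the separated molecules at B3LYP-D3(BJ)/def2-SVP in the gas phase. The climb on the convention of this answer comes out as a barrier in electronic energy above the separated molecules at ωB97M-V/def2-TZVP//B3LYP-D3(BJ)/def2-SVP in the gas phase that comes to 14.3 kcal/mol. The blind forecast of 13.0 kcal/mol for the barrier in electronic energy above the separated molecules at ωB97M-V/def2-TZVP//B3LYP-D3(BJ)/def2-SVP in the gas phase was 1.3 kcal/mol too low, which counts as a hit.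

Then the two forming bonds. The optimised structure has N4-C7 measuring 2.11 Å at the transition state. The forecast of 2.28 Å for N4-C7 was 0.17 Å too long. Its partner bond at the other end of the ring has N3-C5 measuring 2.16 Å. The forecast of 2.20 Å for N3-C5 was 0.04 Å too long, which counts as a hit. The finished ring has N4-C7 measuring 1.47 Å at the product end of the path and N3-C5 measuring 1.49 Å.

Last, the progress of the bonds, for which the bond orders are of Wiberg's kind, in the IAO basis and the charges are IAO charges, at B3LYP-D3(BJ)/def2-SVP. The saddle point carries N4-C7 with a bond order of 0.43 at the transition state and N3-C5 with a bond order of 0.41. The framework bonds stand at C7-C5 with a bond order of 1.52, N4-N8 with a bond order of 1.27 and N8-N3 with a bond order of 1.30. Along the path N4-C7 and N3-C5 change together. On average the two forming bonds stand at 41% of their change in bond order at the transition state, with a synchronicity of 0.98 at the transition state. The blind forecast that the transition state would be early does not hold: this is a central transition state.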